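Start with what sits on the four ring carbons of `O=[C:4]1[CH:7]=[C:2](Cl)[C@@H:8]1F`. C4 is the ketone carbon, bearing the carbonyl oxygen, and its two ring neighbours are C7 and C8. C7 carries one hydrogen and is double-bonded to C2. C2 carries the chlorine and is singly bonded to C8, which completes the four-membered ring. C8 carries a hydrogen and the fluorine, and it is the one stereocentre in the drawing. The fluorine therefore stands on a carbon directly attached to the carbonyl carbon, and the chlorine stands on the alkene carbon next to that same fluorine-bearing carbon.

The reaction as drawn is `O=[C:4]1[CH:7]=[C:2](Cl)[C@@H:8]1F>>O=[C:4]=[CH:7]/[C:2](Cl)=[CH:8]\F`. As drawn, from left to right, this step is an electrocyclic ring opening of a cyclobutenone to a vinylketene.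

All four bonds that change are bonds of the ring. One of them breaks, and the other three keep their atoms joined and change order. No new bond forms between atoms that were apart. The bond that breaks is C4-C8, the single bond between the carbonyl carbon and the fluorine-bearing carbon. C4-C7 rises to a double bond. C2-C8 rises to a double bond. C7-C2 drops to a single bond.

The open chain has a ketene unit at one end: C4 now bears double bonds to both the oxygen and C7. At the other end, C8 is now an alkene carbon bearing its hydrogen and the fluorine, and the stereocentre is gone. The new double bond is drawn with the fluorine on the same side as C7 and the chlorine on the opposite side.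

Both barriers are electronic energies in the gas phase, counted from the reactant at its lowest located minimum, on geometries from B3LYP-D3(BJ)/def2-SVP. Between M06-2X/def2-TZVP and ωB97M-V/def2-TZVP this step's barrier moves by +0.8 kcal/mol: from 34.4 kcal/mol to 35.2 kcal/mol. That move has a median of +0.8 kcal/mol in its class (578 steps computed alike) and runs from +0.4 kcal/mol to +1.2 kcal/mol in eight of ten: this step lies inside that span. The barrier at M06-2X/def2-TZVP with the class's median added came within 0.4 kcal/mol of the barrier at ωB97M-V/def2-TZVP in eight of ten or more of these steps: allow for as much on a next step of the class. Held against this step: the sum, 35.2 kcal/mol, lies 0.0 kcal/mol from the barrier at ωB97M-V/def2-TZVP, 35.2 kcal/mol: inside the allowance.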